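Start with what you can read off this drawing, `C[C:4]1=[CH:9][CH2:3][CH2:1][CH:8]=[C:6]1c1ccco1.[CH:10]#[CH:12]>>C[c:4]1[cH:9][cH:3][cH:1][cH:8][c:6]1-c1ccco1.[CH2:10]=[CH2:12]`: on the left-hand ring a methyl group sits on C4, and a furan ring, bound through a carbon next to its oxygen, sits on C6. The step drawn here, read from left to right, is a transfer of two hydrogens from a cyclohexadiene to an alkyne, drawn as one step. Which molecules do you have on each side? On the left stands a six-membered carbon ring with double bonds between C4 and C9 and between C6 and C8, and beside it ethyne, with C10 and C12 joined by a triple bond. On the right stand a benzene ring, with the methyl group and the furan ring on neighbouring carbons, and ethene. What sits at the reacting atoms? C3 and C1 are neighbouring methylene carbons, each with two hydrogens and no other group; C3 is bonded to C9, and C1 to C8. C10 and C12 each carry one hydrogen. Which bonds change? H3 passes from C3 to C10: H3-C3 breaks and H3-C10 forms. H1 passes from C1 to C12: C1-H1 breaks and H1-C12 forms. In the product ring, C3 and C1 each carry one hydrogen. In ethene, C10 and C12 are joined by a double bond, and each carries two hydrogens.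

All energies are electronic energies in the gas phase; both levels are run on one set of geometries, from B3LYP-D3(BJ)/def2-SVP; reaction energies are differences between the separate, relaxed molecules of the two sides. At B3LYP-D3(BJ)/def2-SVP this step's reaction energy is -56.0 kcal/mol; at ωB97M-V/def2-TZVP it is -49.9 kcal/mol; that is a shift of +6.1 kcal/mol. Within the class, over 46 counted steps, the shift has its median at +4.2 kcal/mol; +3.3 kcal/mol to +5.3 kcal/mol holds eight of ten; among those counted, this step lies over that span. On a further step of the class, the estimate of the reaction energy at ωB97M-V/def2-TZVP is the value at B3LYP-D3(BJ)/def2-SVP plus 4.2 kcal/mol, allowing 1.1 kcal/mol, that span's farthest reach from its median; the margin tells how well the one level can stand in for the other in this class, not how accurate either is. This step by the rule: -56.0 kcal/mol plus 4.2 kcal/mol comes to -51.8 kcal/mol, against -49.9 kcal/mol at ωB97M-V/def2-TZVP; the difference, 1.9 kcal/mol, is outside the margin; without the median shift the two values lie 6.1 kcal/mol apart.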